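Note to self on this pair. In `COCC[C:7]1([O:3]C(C)C)[N:5]=[N:9]1>>COCC[C:7][O:3]C(C)C.[N:5]#[N:9]` the bonds that have to go are C7-N5 and C7-N9, and nothing new is drawn as forming: both ring bonds to C7 break, N5 and N9 leave as a nitrogen molecule, and C7 stays with two bonds, one to O3 and one to the side chain. That is the methoxymethyl member. The methoxycarbonyl member starts from `COC(=O)CC1(OC(C)C)N=N1` and breaks the same two bonds.

The one change is out on the side chain. C7 carries a methylene carbon in both members, and on that methylene sits a methoxymethyl group in one and a methoxycarbonyl group in the other. The varied group stands on no reacting atom: one carbon lies between it and C7. Open points: does a change at that distance reach the barrier at all? Do C7-N5 and C7-N9 come apart to the same extent in the two members? Does anything differ on the reacting atoms?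

Energy convention for these notes: energies are given in electronic energy at ωB97M-V/def2-TZVP//B3LYP-D3(BJ)/def2-SVP in the gas phase and a barrier is counted from the reactant at its lowest located minimum, unless something else is named. In the calculation, from the methoxymethyl member to the methoxycarbonyl member the barrier in electronic energy above the reactant at its lowest located minimum at ωB97M-V/def2-TZVP//B3LYP-D3(BJ)/def2-SVP in the gas phase goes down by 1.7 kcal/mol, from 31.6 kcal/mol to 29.9 kcal/mol. For comparison, the barrier in electronic energy above the reactant at its lowest located minimum at B3LYP-D3(BJ)/def2-SVP in the gas phase for the methoxycarbonyl member, 26.1 kcal/mol, is lower than that for the methoxymethyl member, 30.2 kcal/mol.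

Now the two transition states, one bond at a time. Convention for the electron counts: by bond order is meant the Wiberg bond order in the IAO basis, by charge the IAO charge, at B3LYP-D3(BJ)/def2-SVP. As for the place on the path, the transition state is early in both members. Both ring bonds sit on C7, right beside the methylene that carries the change. Start with C7-N5: how much of its change has it made at each saddle point? By the computed bond orders, the share of its change in bond order that C7-N5 has made at the transition state of the methoxymethyl member, 27%, is smaller than that at the transition state of the methoxycarbonyl member, 46%. Then C7-N9: how far has it come? Here the share of its change in bond order that C7-N9 has made at the transition state of the methoxymethyl member, 43%, is larger than that at the transition state of the methoxycarbonyl member, 27%.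

C7 holds O3 and the side chain in both members. What charge does it carry at the saddle point? In the optimised structures, the charge on C7 at the transition state of the methoxymethyl member, 0.16 e, and that at the transition state of the methoxycarbonyl member, 0.18 e, are about the same. Across the two nitrogens, the charge on N5 at the transition state of the methoxymethyl member, -0.03 e, is more positive than that at the transition state of the methoxycarbonyl member, -0.15 e, and the charge on N9 at the transition state of the methoxymethyl member, -0.15 e, is more negative than that at the transition state of the methoxycarbonyl member, -0.03 e.

Where does the step end, once the nitrogen molecule has left? Side by side, the reaction energy in electronic energy between the separate, relaxed molecules of the two sides at ωB97M-V/def2-TZVP//B3LYP-D3(BJ)/def2-SVP in the gas phase for the methoxymethyl member, -0.9 kcal/mol, and that for the methoxycarbonyl member, -1.8 kcal/mol, are about the same.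

Does the charge on N9 go along with the barrier in this pair?

In this pair the lower barrier in electronic energy above the reactant at its lowest located minimum at ωB97M-V/def2-TZVP//B3LYP-D3(BJ)/def2-SVP in the gas phase goes with the less negative charge on N9 at the transition state.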